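In `C=[C:4](O)[C:9](=C)/[C:7](N)=[N:1]/C>>C=[C:4](O)[N:1](C)[C:7](N)=[C:9]=C`, the bond to be made is C4-N1 and the bond to be broken is C4-C9. What is called its class here: steps of two public data sets, computed anew, whose bonds form, break and change in order between the same elements and in the same pattern as this one's. The reactant is a neutral, open-chain molecule in which an enol unit and an amidine unit are joined through C9. C4 carries a hydroxyl group and a methylene end, the latter by a double bond, and its remaining bond goes to C9. C9 carries another methylene end by a double bond and is joined by single bonds to C4 and C7, which places the two methylene ends in a diene. C7 is the amidine carbon: it bears an amino group, a single bond to C9 and a double bond to N1. N1 bears a methyl group, drawn trans to C9 across C7-N1. The four labelled atoms lie in a chain that runs C4, C9, C7, N1, and its two ends, C4 and N1, share no bond in the reactant. The new bond C4-N1 joins these ends, and C4-C9 is lost. In the same step C7-C9 rises to a double bond and C7-N1 drops to a single bond. At the saddle point the reacting atoms form a ring of four atoms. The product is an open-chain allene: C9 now has double bonds to C7 and to its methylene end, N1 has three single bonds, to its methyl group, C4 and C7, and C4 keeps its hydroxyl group and methylene end on nitrogen. Barriers from the minimum at the reactant end of the path, in electronic energy, in the gas phase, on geometries optimised at B3LYP-D3(BJ)/def2-SVP. Between B3LYP/def2-SVP and B3LYP-D3(BJ)/def2-SVP this step's barrier moves by +0.3 kcal/mol: from 72.6 kcal/mol to 72.9 kcal/mol. Of its class 282 steps are computed alike: for them that move has a median of -0.1 kcal/mol, and eight of ten lie between -0.8 kcal/mol and +0.5 kcal/mol: this step lies inside that span. A small median move, -0.1 kcal/mol: what counts on a next step of this class computed alike is the allowance, 0.7 kcal/mol around the barrier at B3LYP/def2-SVP with the median added: it held in eight of ten or more of these steps. For this step too the sum came within the allowance: 72.5 kcal/mol, 0.4 kcal/mol from its barrier at B3LYP-D3(BJ)/def2-SVP; with nothing added the two barriers lie 0.3 kcal/mol apart; this step is one of the 282 steps counted.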